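What is the reaction energy of this step, `C[C@:6]1(c2ccccn2)[CH2:7][O:2][C:8]1=O>>C[C:6](c1ccccn1)=[C:8]=O.[CH2:7]=[O:2]`, and how do I estimate it for a further step?

Let us read the drawing from its reacting atoms. C6 carries a methyl group and a pyridine ring, bound through the ring carbon next to the nitrogen. C7 is a methylene carbon. C8 is the carbonyl carbon of the ester group, and O2 is that group's ring oxygen.

As drawn, from left to right, this step is a [2+2] cycloreversion of a beta-lactone to a ketene and a carbonyl compound.

On the reactant side stands one molecule, `C[C@]1(c2ccccn2)COC1=O`, with a four-membered ring of three carbons and one oxygen. On the product side stand two molecules: the ketene `CC(=C=O)c1ccccn1` and formaldehyde, `C=O`.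

Two bonds of the ring break, C6-C7 and O2-C8. The product side holds no bond between atoms that were unbonded in the reactant. C6 is a stereocentre as drawn in the reactant, and in the ketene it is a doubly bonded carbon with no such configuration. Of the ring bonds that remain, C7-O2 rises to a double bond in formaldehyde. C6-C8 rises to a double bond in the ketene, where C8 is the central carbon, doubly bonded to C6 and to its oxygen.

A single level serves throughout, B3LYP-D3(BJ)/def2-SVP in the gas phase, for geometries and harmonic frequencies too; the class is one in which one molecule becomes two; each reaction energy is the difference between the separate, relaxed molecules of the two sides: what the product side has, less what the reactant side has; each species counts as an ideal gas at 1 atm, 298.15 K. This step's reaction energy: 34.1 kcal/mol in electronic energy, 17.1 kcal/mol in free energy; the correction is -17.0 kcal/mol. The entropy term alone comes to -13.3 kcal/mol: two molecules move and turn freely where one did, and what was vibration is now free motion; zero-point energy and thermal enthalpy make up the other -3.7 kcal/mol of the correction. For the 8,144 computed steps of whatever class in which one molecule becomes two, the largest with 24 non-hydrogen atoms, -15.1 kcal/mol is the median correction, and from -17.1 kcal/mol to -13.3 kcal/mol lie four in five; for a similar step of a class not counted here: take 15.1 kcal/mol off its electronic reaction energy; margin 2.0 kcal/mol. That margin comes from the steps counted, most of which lose a small molecule, and does not hold for every class: many steps that split a molecule take off about 18 kcal/mol. In this one class 167 steps are counted: median correction -17.5 kcal/mol, four fifths of them between -18.4 kcal/mol and -16.9 kcal/mol; this step's own correction lies inside that range. The class's rule gives a further step's reaction energy in free energy as its electronic reaction energy less 17.5 kcal/mol, give or take 0.9 kcal/mol, that range's farthest reach from its median; what the margin covers is the correction's spread, not the error of a reaction energy. The coarser rule, worked on this step, gives 19.0 kcal/mol where the calculation has 17.1 kcal/mol: 1.9 kcal/mol apart, inside the coarser rule's margin of 2.0 kcal/mol. By the class's rule the estimate is 34.1 kcal/mol less 17.5 kcal/mol, or 16.6 kcal/mol: a gap of 0.5 kcal/mol to the computed 17.1 kcal/mol, inside that rule's margin of 0.9 kcal/mol; the nearer estimate is the class's.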